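In `COC(=O)C[C:9]#[N+:8][S-:1].c1coc([CH:7]=[O:2])n1>>COC(=O)C[C:9]1=[N:8][S:1][O:2][C@@H:7]1c1ncco1` the bonds to be made are C9-C7 and S1-O2. No single bond has to be broken in the drawing. The step drawn here, read from left to right, is a 1,3-dipolar cycloaddition of a nitrile sulfide to a carbonyl group. This way round is one of two ways in which these two partners could add; calculation alone does not settle which way such partners take in an experiment.

The nitrile sulfide is a short chain: S1 sits on N8, and N8 is triple-bonded to C9. As drawn, N8 carries a formal positive charge and S1 a formal negative one. Beyond C9 stands a methylene carbon, and that carbon holds a methyl ester group. The other partner is an aldehyde: C7 carries one hydrogen, a double bond to O2, and an oxazole ring. That ring has five atoms, one oxygen and one nitrogen among them, and C7 hangs on the ring carbon between those two. The two ends of the nitrile sulfide go to the two ends of the carbonyl group: C9 takes C7, and S1 takes O2. C9-N8 drops to a double bond and C7-O2 drops to a single bond. Both formal charges are gone in the product. The product holds a new five-membered ring of C9, N8, S1, O2 and C7. In it C9 bears the methylene arm, and C7 bears its hydrogen and the oxazole ring, which makes C7 a stereocentre, drawn with one fixed configuration.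

Geometries from B3LYP-D3(BJ)/def2-SVP; on them electronic energies in the gas phase, barriers from the separated molecules. This step's barrier reads 13.6 kcal/mol at M06-2X/def2-TZVP and 10.9 kcal/mol at ωB97M-V/def2-TZVP, a move by -2.7 kcal/mol. Computed alike, 52 steps of its class show a median move of -1.9 kcal/mol; between -2.4 kcal/mol and -1.4 kcal/mol fall eight of ten moves: this step lies under the lower end of that span. Take the barrier at M06-2X/def2-TZVP of a next step computed alike and add the median of its class; the barrier at ωB97M-V/def2-TZVP should lie within 0.5 kcal/mol of that: the sum lay that near in eight of ten or more of the steps counted. Taken as it is, this step's barrier at M06-2X/def2-TZVP misses the one at ωB97M-V/def2-TZVP by 2.7 kcal/mol; once the median is added the distance is 0.8 kcal/mol (the sum: 11.7 kcal/mol): outside the allowance. This step does not belong to the 52 steps counted.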